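What can be read off the drawings before any energy is asked for? The fluoro member is drawn as `F/[CH:2]=[CH:5]/[CH:9]=[CH2:1].N#Cc1cccc([CH:8]=[O:3])c1>>N#Cc1cccc([C@H:8]2[CH2:1][CH:9]=[CH:5][C@H:2](F)[O:3]2)c1`, and the hydrogen member as `[CH2:1]=[CH:9][CH:5]=[CH2:2].N#Cc1cccc([CH:8]=[O:3])c1>>N#Cc1cccc([C@@H:8]2[CH2:1][CH:9]=[CH:5][CH2:2][O:3]2)c1`. Both share the aldehyde `N#Cc1cccc([CH:8]=[O:3])c1`, which brings C8 and O3. C8 carries the aromatic ring, and the cyano group sits further off on that ring. The two dienes differ in one place. The diene `[CH2:1]=[CH:9]/[CH:5]=[CH:2]/F` has a fluorine on C2, where the diene `[CH2:1]=[CH:9][CH:5]=[CH2:2]` has a hydrogen. Two bonds form, C1-C8 and C2-O3, and a six-membered ring closes. C9-C5 rises to a double bond, while C8-O3, C1-C9 and C5-C2 each drop to a single bond. The change therefore stands directly on a reacting atom: C2 is one end of a new bond.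

What should a fluorine on that atom do? The forecaster reasoned that fluorine would pull electron density away from the attacking carbon C2. It reasoned that the lone pairs of the fluorine and of the incoming oxygen would repel each other at the transition state. The forecaster expected a worse orbital match between the fluorinated diene and the aldehyde. It thought that donation from the fluorine lone pairs would partly offset these effects. The forecaster concluded that the hydrogen member should have the lower barrier, and it expected the opposed effects to keep the gap moderate.

For the ground of the comparison, here the level is ωB97M-V/def2-TZVP//B3LYP-D3(BJ)/def2-SVP in the gas phase, energies are told in electronic energy and a barrier is measured from the separated molecules, save where something else is named. Each member's transition state is the exo one; the endo paths are not compared here. First the direction: the blind forecast that the hydrogen member would have the lower barrier does not hold: the barrier in electronic energy above the separated molecules at ωB97M-V/def2-TZVP//B3LYP-D3(BJ)/def2-SVP in the gas phase for the hydrogen member, 25.9 kcal/mol, is higher than that for the fluoro member, 22.6 kcal/mol. The size of the gap is a separate matter: the blind forecast of 2.5 kcal/mol for the gap by which the hydrogen member would lie below the other, both barriers taken in electronic energy above the separated molecules at ωB97M-V/def2-TZVP//B3LYP-D3(BJ)/def2-SVP in the gas phase, came out 5.8 kcal/mol too large. Stated from one member to the other, the barrier in electronic energy above the separated molecules at ωB97M-V/def2-TZVP//B3LYP-D3(BJ)/def2-SVP in the gas phase of the fluoro member lies 3.3 kcal/mol below that of the hydrogen member.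

A barrier is one number, and it leaves the structure of each transition state unseen. Reading the bond changes needs a definition: by bond order is meant the Wiberg bond order in the IAO basis, at B3LYP-D3(BJ)/def2-SVP. The bond to ask about is C2-O3, on the changed atom, and then its partner C1-C8. How long are they, and how far have they come? The two members are about the same in the C1-C8 distance, the C2-O3 distance and the mean share of their change in bond order that the two forming bonds have made, all at the transition state. What, then, of the evenness with which the bonds change? The synchronicity at the transition state of the fluoro member, 0.89, is smaller than that at the transition state of the hydrogen member, 0.97. For the hydrogen member, C1-C8 and C2-O3 are about equally far along at the transition state of the hydrogen member.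

Where does the step end? The product `N#Cc1cccc([C@H:8]2[CH2:1][CH:9]=[CH:5][C@H:2](F)[O:3]2)c1` has C2 bonded to both fluorine and O3, and the product `N#Cc1cccc([C@@H:8]2[CH2:1][CH:9]=[CH:5][CH2:2][O:3]2)c1` has a methylene group at C2. Between the separated molecules and these products, the reaction energy in electronic energy between the separate, relaxed molecules of the two sides at ωB97M-V/def2-TZVP//B3LYP-D3(BJ)/def2-SVP in the gas phase for the fluoro member, -34.2 kcal/mol, is lower than that for the hydrogen member, -25.6 kcal/mol.

One question remains: what do the two barriers look like at the level used for the geometries? The barrier in electronic energy above the separated molecules at B3LYP-D3(BJ)/def2-SVP in the gas phase for the fluoro member, 17.7 kcal/mol, is lower than that for the hydrogen member, 20.7 kcal/mol.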